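Look first at what sits on the reacting atoms in `CC(C)C(C(C)C)[S@H+:5][SiH2-:6]>>CC(C)C(C(C)C)[S:5][SiH3:6]`. Sulfur S5 carries a carbon that bears two isopropyl groups and one hydrogen of its own; S5 also carries Si6 and H5, which makes three bonds at this sulfur and gives it a formal positive charge. Silicon Si6 carries S5 and two hydrogens, and it has a formal negative charge. Is the reactant charged overall? No: these two formal charges stand on neighbouring atoms of one neutral molecule.

As drawn, from left to right, this step is a shift of a hydrogen from sulfur to silicon in the Lewis adduct of a silylene with a single thiol molecule, the second half of the insertion into the S-H bond, computed in the gas phase.

Which bonds change between the named atoms? The S5-H5 bond breaks and the Si6-H5 bond forms. And what is new in the product? Si6 now bears three hydrogens, S5 bears the carbon and Si6, and neither atom has a formal charge.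

In the steps of this class one molecule passes through the saddle point; either barrier is a height above the reactant at its lowest located minimum; energies, harmonic frequencies and geometries are from B3LYP-D3(BJ)/def2-SVP, the gas ideal, 1 atm, 298.15 K. From electronic to Gibbs free energy a barrier adds three changes: zero-point energy, thermal enthalpy, and entropy times minus the temperature. This step's barrier is 15.0 kcal/mol in electronic energy and 13.2 kcal/mol in free energy: a correction of -1.8 kcal/mol. Four in five of 141 counted steps of the class show a correction from -2.8 kcal/mol to -1.7 kcal/mol, median -2.2 kcal/mol; this step's correction lies inside that range. On a further step of the class take 2.2 kcal/mol off the electronic barrier and keep a margin of 0.6 kcal/mol: that held in at least four of five counted steps. What the median correction gives here, 12.8 kcal/mol, misses the computed 13.2 kcal/mol by 0.4 kcal/mol: inside the margin.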